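`COC(=O)[CH:1]=[N+:9]=[N-:8].C[CH:3]=[S:6]`

A methyl ester group and a hydrogen sit on C1 of the diazo compound, and a methyl group and a hydrogen sit on C3 of the thiocarbonyl compound: `COC(=O)[CH:1]=[N+:9]=[N-:8].C[CH:3]=[S:6]>>COC(=O)[C@H:1]1[N:9]=[N:8][C@H:3](C)[S:6]1`. The step drawn here, read from left to right, is a 1,3-dipolar cycloaddition of a diazo compound to a thiocarbonyl group. In the diazo compound `COC(=O)[CH:1]=[N+:9]=[N-:8]`, C1 is joined by a double bond to N9, which carries a formal positive charge, and N9 is joined by a double bond to the terminal N8, which carries a formal negative charge. The thiocarbonyl compound `C[CH:3]=[S:6]` is a thioaldehyde, with C3 joined by a double bond to S6, and S6 bears no further group. Two bonds form between the molecules: C1-S6 and N8-C3. C1-N9 drops to a single bond, and S6-C3 drops to a single bond. The product `COC(=O)[C@H:1]1[N:9]=[N:8][C@H:3](C)[S:6]1` contains a new five-membered ring of C1, N9, N8, C3 and S6 and carries no formal charges. In this ring, S6 links the two carbons, N8 is bonded to C3, and a double bond joins N9 and N8. C1 and C3 are both drawn as stereocentres. In this class two molecules meet at the saddle point; its barriers here are measured from the separated molecules, at B3LYP-D3(BJ)/def2-SVP, on that level's own geometries and harmonic frequencies, each gas ideal at 1 atm, 298.15 K. Zero-point energy, thermal enthalpy and entropy all change on the way up; the first two changes, and minus the temperature times the third, make the electronic barrier a free energy of activation. For this step the calculation gives 4.7 kcal/mol in electronic energy and 18.6 kcal/mol in free energy: its correction is +13.9 kcal/mol. At the saddle point the two partners travel and tumble as one body; the free motion that is lost shows in the entropy term, +13.0 kcal/mol by itself. 44 steps counted for the class: a median correction of +14.4 kcal/mol, four in five between +13.7 kcal/mol and +14.9 kcal/mol; this step's correction lies inside that range. With 14.4 kcal/mol added, the electronic barrier met the barrier in free energy within 0.7 kcal/mol in at least four of five counted steps; the same serves for a further step of the class. Checked on this step itself: 19.1 kcal/mol from the rule, 18.6 kcal/mol from the calculation, a distance of 0.5 kcal/mol, inside the margin.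

How often such an estimate holds was counted on some computed cases of the class; for further cases it may hold less often.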